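`O=[C:2]1NC(O)[CH:6]=[C:3]1[OH:4]`

Among C2-C6, C2-C3 and C3-C6, which bonds have to be made and which broken in `O=[C:2]1NC(O)[CH:6]=[C:3]1[OH:4]>>[H]/[O+:4]=[C-:3]\[CH:6]1C(O)N[C:2]1=O`? In this step a carbon-carbon bond forms, a carbon-carbon bond breaks, a carbon-oxygen single bond becomes a double bond and a carbon-carbon double bond becomes a single bond; the steps of its class, steps that start from one molecule, taken from a public data set and computed anew, all share this pattern of bonds between the same elements. In the steps of one class the same bonds change and the same ones share an atom; the members have at most 10 non-hydrogen atoms.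

What is the reactant? It is a five-membered ring amide whose ring atoms are C2, the nitrogen, a carbon bearing a hydroxyl group, C6 and C3. C2 is the carbonyl carbon of the amide. C3 bears the hydroxyl oxygen O4. C6 carries one hydrogen and is joined to C3 by the double bond of the ring.

Which labelled atoms change partners? C2-C6 forms and C2-C3 breaks, which moves the carbonyl carbon C2 from C3 onto C6. C3-C6 drops to a single bond, and C3-O4 rises to a double bond.

What is new in the product? It holds a four-membered ring amide whose ring atoms are C2, the nitrogen, the hydroxyl-bearing carbon and C6. C6 now bears C3 outside that ring. C3 is bonded to C6 and O4 alone and carries a formal negative charge. O4 bears one hydrogen and a formal positive charge.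

Barriers from the minimum at the reactant end of the path, in electronic energy, in the gas phase, on geometries optimised at B3LYP-D3(BJ)/def2-SVP. From B3LYP-D3(BJ)/def2-SVP to ωB97M-V/def2-TZVP this step's barrier goes from 78.0 kcal/mol to 76.6 kcal/mol: by -1.4 kcal/mol. The class's own record, 73 steps computed alike: a median move of -2.7 kcal/mol, eight of ten from -4.4 kcal/mol to -0.3 kcal/mol: this step lies inside that span. The barrier at B3LYP-D3(BJ)/def2-SVP with the class's median added came within 2.4 kcal/mol of the barrier at ωB97M-V/def2-TZVP in eight of ten or more of these steps: allow for as much on a next step of the class. Left as it stands, this step's 78.0 kcal/mol at B3LYP-D3(BJ)/def2-SVP lies 1.4 kcal/mol from its barrier at ωB97M-V/def2-TZVP; adding the median gives 75.3 kcal/mol and leaves 1.3 kcal/mol: within the allowance. This step belongs to the 73 steps counted.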